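The case is this step: `[Rh+2:3]<-1<-2<-3<-4(<-[n:1]5c(-c6[cH:5]c(O)c(OC)cc6)cnc6cc(C)c(cc56)C)(<-[c]5(C)[c-]4(C)[c]1([c]3([c]25C)C)C)[O:4]C(=[O:6])C(C)(C)C>>[Rh+2:3]1<-2<-3<-4<-5(<-[O:4]=C([OH:6])C(C)(C)C)(<-[n:1]6c7c(cc(c(c7)C)C)ncc6-c6ccc(OC)c([c:5]61)O)<-[c]1([c]2([c-]3(C)[c]5([c]41C)C)C)C`. At the far end of the drawing, a methoxy group and a hydroxyl group stand on adjacent carbons of a benzene ring. Beside the hydroxyl carbon comes C5, which carries H5, and beyond C5 lies the ring carbon bonded to a quinoxaline. That quinoxaline has methyl groups on adjacent carbons of its outer ring. Its N1, the atom beside the carbon bearing the aryl group, is bonded to Rh3, and here the walk reaches the metal. The ligands on Rh3 at the start include pentamethylcyclopentadienyl and pivalate. Every carbon of the first of these ligands carries a methyl group, and the second holds Rh3 through O4, with O6 as its carbonyl oxygen and a tert-butyl group on the central carbon. Both geometries and energies rest on the neural network potential OrbMol v2. In the drawing Rh3-C5 and H5-O6 form while C5-H5 breaks. What happens here is a carbon-hydrogen cleavage at rhodium in which a bound carboxylate takes the hydrogen.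

The end of the drawing holds pivalic acid on Rh3 through O4, along with a ring that runs from Rh3 through N1, the quinoxaline carbon and the aryl carbon to C5. The hydroxyl group beside C5 stays in place throughout. How far does the metal reach toward C5 before the hydrogen moves? It is not drawn, but at the start C5 is in contact with Rh3. Where does the barrier take its zero? Opening the carboxylate chelate comes before this step and is not in the barrier. How far along is each bond change at the top of the barrier? At the top of the barrier Rh3-C5 comes to 2.21 Å; it is 2.52 Å in the starting form and 2.04 Å in the final form. C5-H5 moves from 1.10 Å in the starting form to 1.30 Å at the top of the barrier. H5-O6 goes from 1.35 Å at the top of the barrier to 0.98 Å in the final form. What path does the hydrogen take between C5 and O6? The angle C5-H5-O6 is 168° at the top of the barrier. What happens to the atoms that stay on the metal? Rh3-O4 passes from 2.05 Å in the starting form to 2.10 Å at the top of the barrier and to 2.17 Å in the final form. Rh3-N1 is 2.13 Å in the starting form, 2.12 Å at the top of the barrier and 2.11 Å in the final form. The angle N1-Rh3-C5 goes from 76° at the top of the barrier to 78° in the final form.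

What does the calculated system contain? The complex is a singly charged cation, treated without a counterion. OrbMol v2 approximates ωB97M-V/def2-TZVPD, and a small network trained at this level on like steps corrected the electronic energies. Zero-point energy is not part of the electronic energies, and a hydrogen moves in this step. Barriers start from the starting minimum, in gas-phase electronic energy. The forward step carries a 5.2 kcal/mol barrier. A single initial conformer lies behind the barrier. The final form faces a return barrier of 15.4 kcal/mol. The second minimum sits 10.2 kcal/mol below the first. Only this step of the cycle was calculated.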